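The groups at the reacting atoms can be read off the step as drawn: `C[N+:1]([C-:6](c1cccc(Cl)c1)[CH:9]=[CH2:8])=[CH2:2]>>C[N:1]1[C:6](c2cccc(Cl)c2)=[CH:9][CH2:8][CH2:2]1`. As drawn, from left to right, this step is a 1,5-electrocyclisation of a C-vinyl azomethine ylide. In the reactant, `[CH2:8]=[CH:9][C-:6](c1cccc(Cl)c1)[N+:1](=[CH2:2])C`, N1 carries the formal positive charge and has three neighbours: a methyl group, the methylene carbon C2 by a double bond, and C6 by a single bond. C6 carries the formal negative charge. Besides N1 it bears two carbon substituents: a chlorophenyl ring, with the chlorine meta to the point of attachment, and the vinyl group made up of C9 and C8. C9 holds one hydrogen and C8, the vinyl terminus, holds two. C2 also holds two hydrogens, and the open chain C2, N1, C6, C9, C8 thus has an unsubstituted methylene carbon at each end. The methyl group stays on N1 and the chlorophenyl ring stays on C6 in both structures.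

One bond forms, C2-C8, and it joins those two methylene ends. No bond breaks as drawn: the other three changes are changes of order. N1-C2 drops to a single bond. C9-C8 drops to a single bond. C6-C9 rises to a double bond. The product, `C[N:1]1[CH2:2][CH2:8][CH:9]=[C:6]1c1cccc(Cl)c1`, is a neutral five-membered ring of N1, C2, C8, C9 and C6, with both formal charges gone. In that ring C6 is an alkene carbon bearing the chlorophenyl ring, N1 has three single bonds, and C2 and C8 are methylene carbons bonded to each other.

Counted from the reactant at its lowest located minimum: electronic energies, gas phase, geometries from B3LYP-D3(BJ)/def2-SVP throughout. Between B3LYP-D3(BJ)/def2-SVP and B3LYP-D3(BJ)/def2-TZVP this step's barrier moves by +0.4 kcal/mol: from 10.8 kcal/mol to 11.2 kcal/mol. The 93 steps of its class computed alike show +0.5 kcal/mol in the median for that change, eight of ten between +0.3 kcal/mol and +1.0 kcal/mol: this step lies inside that span. The class's median move, +0.5 kcal/mol, is small: what counts on a next step of this class computed alike is the allowance: the barrier at B3LYP-D3(BJ)/def2-SVP with the median added came within 0.5 kcal/mol of the barrier at B3LYP-D3(BJ)/def2-TZVP in eight of ten or more of these steps. For this step too the sum came within the allowance: 11.3 kcal/mol, 0.1 kcal/mol from its barrier at B3LYP-D3(BJ)/def2-TZVP; without the median added the miss is 0.4 kcal/mol; this step is itself among the 93 steps counted.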